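The reactant `C=[C:3](C)[N:5](N)[C:6](=O)[O:9]C` has one nitrogen, N5, that carries three groups: an amino group, an alkenyl group attached through C3, and a methoxycarbonyl group attached through C6. The reaction as drawn is `C=[C:3](C)[N:5](N)[C:6](=O)[O:9]C>>C=[C:3](C)[O:9]C.N[N:5]=[C:6]=O`. In this step a carbon-oxygen bond forms, a carbon-nitrogen bond breaks, a carbon-oxygen bond breaks and a carbon-nitrogen single bond becomes a double bond; the steps of its class, steps that start from one molecule, taken from two public data sets and computed anew, all share this pattern of bonds between the same elements. Of a structure only the changing bonds, and which of them have an atom in common, decide on membership; 10 non-hydrogen atoms is the largest member's size.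

C3 is the inner carbon of a carbon-carbon double bond: besides N5, it bears a methyl group and is double-bonded to a methylene end. C6 is a carbonyl carbon: besides N5, it bears the carbonyl oxygen and O9, and O9 bears a methyl group. The reactant therefore holds the chain C3, N5, C6, O9, whose two ends are unbonded. C3-O9 forms between those ends. N5-C3 breaks, C6-O9 breaks, and N5-C6 rises to a double bond, all in the same step. At the saddle point, the reacting atoms form a ring of four atoms. One molecule gives two. In `C=[C:3](C)[O:9]C`, O9 now links C3 to its methyl group. In `N[N:5]=[C:6]=O`, C6 has double bonds to N5 and to its oxygen, and N5 bears the amino group.

In this class one molecule passes through the saddle point; its barriers here are measured from the minimum at the reactant end of the path, at B3LYP-D3(BJ)/def2-SVP, gas phase, on that level's own geometries and harmonic frequencies. No vibration is ever at rest; what all of them keep at absolute zero is the zero-point energy, and its change enters the barrier. This step's barrier is 78.5 kcal/mol in electronic energy and 75.6 kcal/mol with zero-point energy: a correction of -2.9 kcal/mol. Four in five of 134 counted steps of the class show a correction from -4.0 kcal/mol to -2.3 kcal/mol, median -3.2 kcal/mol; this step's correction lies inside that range. Taking 3.2 kcal/mol off the electronic barrier of each of these steps gave the one with zero-point energy to within 0.9 kcal/mol in at least four cases in five: the margin to keep. The rule's answer for this step is 75.3 kcal/mol, the calculated barrier 75.6 kcal/mol; they part by 0.3 kcal/mol: inside the margin.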